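The path begins at the reactant end, where every bond is still as drawn on the left of `c1cc([C:8]([CH2:4][CH2:7][CH:3]=[CH2:9])=[CH2:2])ccn1>>c1cc([C:8](=[CH2:4])[CH2:2][CH2:9][CH:3]=[CH2:7])ccn1`. The molecule at the left end is `C=CCCC(=C)c1ccncc1`, and the molecule at the right end is `C=CCCC(=C)c1ccncc1`. Without their labels the two structures are identical, and the labels alone tell them apart.

As drawn, from left to right, this step is a Cope rearrangement.

What does the reacting chain look like in the reactant? It has six carbons. C2 is a terminal methylene carbon, double-bonded to C8. C8 is joined to C4, C4 to C7, and C7 to C3. C3 is double-bonded to C9, the terminal methylene carbon at the other end. Two carbon-carbon double bonds thus stand at the ends of the chain, with the two methylene groups C4 and C7 between them.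

What do the reacting atoms carry? C8 bears the pyridine ring, attached through the ring carbon opposite the nitrogen. C3 bears one hydrogen. C2, C4, C7 and C9 each bear two hydrogens. The pyridine ring is the one substituent on the six reacting atoms, and it stands directly on C8.

Which bonds change? One bond forms and one breaks. C9-C2 forms, joining the two terminal methylene carbons of the reactant. C7-C4 breaks, parting the two methylene groups in the middle of the chain. C8-C2 drops to a single bond. C9-C3 drops to a single bond. C4-C8 rises to a double bond. C3-C7 rises to a double bond.

What stands at the right end of the path? C8 still bears the pyridine ring, and it is now double-bonded to C4, a terminal methylene carbon. C8 is joined to C2, C2 to C9, and C9 to C3. C3 is double-bonded to C7, the terminal methylene carbon at the other end. C2 and C9 are now the two methylene groups in the middle of the chain.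

What shape do the reacting atoms take at the saddle point? There, C2, C8, C4, C7, C3 and C9 form a ring of six atoms, and that ring is a boat. How far along the path does this saddle point lie, and where does it stand among the steps of its class?

How far a bond has come means the share that it has made of its change in Wiberg bond order between the path's two ends; energies are electronic, at B3LYP-D3(BJ)/def2-SVP, in the gas phase, counted from the minimum at the reactant end of the path. 37.5 kcal/mol up to the saddle point, +1.7 kcal/mol from end to end of the path. The saddle point in numbers: C9-C2 2.17 Å (bond order 0.43) and C7-C4 2.16 Å (bond order 0.44).

At the saddle point the two forming and breaking bonds have come 49% of their way on the mean; its class, 509 steps computed alike, has a median of 49%, with eight of ten from 47% to 53%: this step lies inside that span. Cut in two at their median reaction energy, -2.0 kcal/mol, these steps part so: the half with the lower reaction energies has its saddle points at a median of 48%, the other half at 50%: in this class the bonds have come less far at the saddle points of the steps with the lower reaction energies; this step is of the half with the higher reaction energies. Three classes computed alike, in the order of their median reaction energies, each with that median and with the median of how far the bonds have come at its saddle points: 57 steps of the kind a 1,3-dipolar cycloaddition of an azomethine imine to an alkyne: -58.7 kcal/mol, 24%; 195 steps of the kind a rearrangement of an isocyanide to a nitrile: -19.3 kcal/mol, 61%; this step's own class, 509 steps: -2.0 kcal/mol, 49%. Within 4 points of the median of this step's class: there lie eight of ten or more of its steps, and so much a next step of the class has to allow for; less far the lower that next step's reaction energy.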